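`C1CC1[N+:4](=[CH2:5])[O-:8].CN(C)C(=O)[C:7]#[CH:9]`

What happens when this nitrone meets this alkyne, where does the transition state lie, and how high is the barrier?

Let us begin with the ring of five atoms in which the bonds change, N4, C5, C7, C9 and O8, and find each of them in the reaction as drawn: `C1CC1[N+:4](=[CH2:5])[O-:8].CN(C)C(=O)[C:7]#[CH:9]>>CN(C)C(=O)[C:7]1=[CH:9][O:8][N:4](C2CC2)[CH2:5]1`.

The step drawn here, read from left to right, is a 1,3-dipolar cycloaddition of a nitrone to an alkyne.

Now read the left side atom by atom. In the nitrone, N4 carries the cyclopropyl group and a formal positive charge. It is joined by a double bond to the methylene carbon C5 and by a single bond to O8, which carries a formal negative charge. In the alkyne, C7 bears the dimethylamide group and C9 bears a hydrogen, and a triple bond joins the two.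

Now the right side. Two bonds form: C5-C7 and O8-C9. The methylene carbon is therefore tied to the carbon with the dimethylamide group, and the oxygen is tied to the carbon with the hydrogen. C5-N4 drops to a single bond, and C7-C9 is drawn as a double bond inside the new ring. The formal charges are gone from the drawing, and the cyclopropyl group stays on N4.

The structures leave the energies open, so we turn to the calculation. For every number from here on, unless the sentence names something else, read every energy as electronic energy at B3LYP-D3(BJ)/def2-SVP in the gas phase and every barrier as measured from the complex of the two partners. By bond order is meant the Wiberg bond order in the IAO basis.

Keep your eye on two atom pairs along the path, C5 with C7 and O8 with C9: once 26% of the stretch of the path in which the bonds change lies behind, the electronic energy at B3LYP-D3(BJ)/def2-SVP in the gas phase has come to 9.7 kcal/mol above the complex of the two partners; C5-C7 measures 2.48 Å (bond order 0.14), O8-C9 measures 2.15 Å (0.21).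

Where does the transition state lie? The transition state is reached at 42% of the stretch of the path in which the bonds change.

What do C5-C7 and O8-C9 look like at that saddle point? Once 42% of the stretch of the path in which the bonds change lies behind, the electronic energy at B3LYP-D3(BJ)/def2-SVP in the gas phase has come to 12.1 kcal/mol above the complex of the two partners; C5-C7 measures 2.27 Å (bond order 0.29), O8-C9 measures 1.98 Å (0.39).

How far have the bond changes come there? Judged by how far the bond changes have come at the transition state, 31% on average (under 40% early, over 60% late), the transition state is early; the per cent of the stretch says where it lies on the way, which is another measure. Along the path the bonds change in one stage.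

How high is the barrier? The climb comes out as a barrier of 12.1 kcal/mol in electronic energy above the complex of the two partners at B3LYP-D3(BJ)/def2-SVP in the gas phase. Beside it stands a barrier of 15.2 kcal/mol in electronic energy above the complex of the two partners at ωB97M-V/def2-TZVP//B3LYP-D3(BJ)/def2-SVP in the gas phase.

Now go over the top and look again at C5-C7 and O8-C9: once 99% of the stretch of the path in which the bonds change lies behind, the electronic energy at B3LYP-D3(BJ)/def2-SVP in the gas phase has come to 33.6 kcal/mol below the complex of the two partners; C5-C7 measures 1.56 Å (bond order 0.95), O8-C9 measures 1.39 Å (1.04).

The path goes on beyond the point at 99% of that stretch: the energy there is still 9.6 kcal/mol above the minimum at the product end of the path. The step as a whole comes with a reaction energy that comes to -43.2 kcal/mol in electronic energy between the minima at the two ends of the path at B3LYP-D3(BJ)/def2-SVP in the gas phase.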